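`C[C@H:6]1[S:7][CH:8]=[C:1]1c1ccc(C(F)(F)F)cc1`

S7-C6 is the bond that has to break in `C[C@H:6]1[S:7][CH:8]=[C:1]1c1ccc(C(F)(F)F)cc1>>C/[CH:6]=[C:1](\c1ccc(C(F)(F)F)cc1)[CH:8]=[S:7]`. No new bond joins atoms that were apart, so the rest of the work lies in bonds already there. S7-C8 rises to a double bond, C1-C6 rises to a double bond, and C8-C1 drops to a single bond. The step drawn here, read from left to right, is a four-electron ring opening of a 2H-thiete.

The ring of the reactant has four atoms. A methyl group stands on C6, the carbon that parts from sulfur. On C1 stands a phenyl ring with a trifluoromethyl group at its para position, and C8 carries a hydrogen.

Three questions are open on the board. How far does S7-C6 stretch by the top of the climb? How have the other three bonds moved by then? Which end of the breaking bond takes up electrons?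

We start with the length. In the calculation we have S7-C6 at 1.89 Å at the reactant end of the path and S7-C6 at 2.48 Å at the transition state. Charges are IAO charges and bond orders are Wiberg bond orders in the IAO basis, at B3LYP-D3(BJ)/def2-SVP. Turning to the bond orders, S7-C6 stands at 50% of its change in bond order at the transition state, with an S7-C6 bond order of 0.55. The same structure carries an S7-C8 bond order of 1.42, a C1-C6 bond order of 1.25 and a C8-C1 bond order of 1.47.

Now the two ends of the breaking bond. On the sulfur side we find S7 with a charge of 0.12 e at the reactant end of the path and S7 with a charge of -0.06 e at the transition state. On the carbon side we find C6 with a charge of -0.13 e at the reactant end of the path and C6 with a charge of -0.01 e at the transition state. The transition state is central, and the path runs in one stage.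

How high is that saddle point, then? What follows is free energy (harmonic, 1 M) at ωB97X-D/def2-TZVP on geometries from B3LYP-D3(BJ)/def2-SVP in the gas phase, with each barrier counted from the reactant at its lowest located minimum, wherever nothing else is named. For this step the calculation gives a barrier that comes to 27.3 kcal/mol in free energy (harmonic, 1 M) above the reactant at its lowest located minimum at ωB97X-D/def2-TZVP//B3LYP-D3(BJ)/def2-SVP in the gas phase. And where does the step end? We arrive at a -0.6 kcal/mol reaction energy in free energy (harmonic, 1 M) between the reactant and the product, each at its lowest located minimum at ωB97X-D/def2-TZVP//B3LYP-D3(BJ)/def2-SVP in the gas phase.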